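The cyclopropyl member: `[cH:9]1[cH:8][n:1][n:6][cH:7][n:11]1.C[C:4](C1CC1)=[CH2:10]>>C[C@:4]1(C2CC2)[C@H:8]2[CH:9]=[N:11][C@H:7]([N:6]=[N:1]2)[CH2:10]1`

The methyl member: `[cH:9]1[cH:8][n:1][n:6][cH:7][n:11]1.C[C:4](C)=[CH2:10]>>C[C:4]1(C)[C@H:8]2[CH:9]=[N:11][C@H:7]([N:6]=[N:1]2)[CH2:10]1`

The two reactions drawn here belong to one class: read from left to right, each is a Diels-Alder reaction of an azine with an alkene or allene.

The single change between the two structures is one group on C4 of the alkene: a cyclopropyl ring in the cyclopropyl member, a methyl group in the methyl member. In both members C4 also carries a second group, a methyl group, and its double bond runs to C10, a methylene end. The alkene of the methyl member therefore has two methyl groups on C4. Both members share the azine, a six-membered ring of three carbons and three nitrogens. Its atoms run C9, C8, N1, N6, C7, N11 around the ring. Two bonds form in each reaction: C8-C4 and C7-C10. No bond breaks as drawn. C4-C10, C8-N1, N6-C7, C9-C8 and C7-N11 each drop to a single bond. N1-N6 and C9-N11 each rise to a double bond. The changed group sits directly on C4, an atom that gains a bond. Each product is a bicycle with C8 and C7 as its bridgeheads, spanned by three bridges of two atoms each: C9-N11, N1-N6 and C4-C10. The cyclopropyl ring stays closed in its product.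

No lower barrier is named where the two lie within 1.0 kcal/mol; both members' barriers are counted from the separated molecules; one set of geometries, from the gas phase, serves both media; every barrier below is an electronic energy at B3LYP-D3(BJ)/def2-SVP.

The barriers in the gas phase are 15.3 kcal/mol for the cyclopropyl member and 16.8 kcal/mol for the methyl member: the two lie 1.5 kcal/mol apart, and the cyclopropyl member has the lower barrier.

In a conductor-like polarizable continuum model of toluene, the cyclopropyl member has a barrier of 15.2 kcal/mol and the methyl member one of 16.8 kcal/mol, a gap of 1.6 kcal/mol with the cyclopropyl member as the lower.

The change from the gas phase to the conductor-like model of toluene moves the cyclopropyl member's barrier by -0.1 kcal/mol and the methyl member's by 0.0 kcal/mol; taken as the methyl member's barrier less the cyclopropyl member's, the gap is +1.5 kcal/mol in the gas phase and +1.6 kcal/mol in the conductor-like model of toluene, a move of 0.1 kcal/mol.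

For the 406 pairs counted in this class, which 314 reactions make up, the same change of medium moves a barrier by 0.5 kcal/mol in the median and a pair's gap by 0.3 kcal/mol, sizes without sign; eight of ten gaps move by 0.7 kcal/mol or less; the order that is called in the gas phase, in 254 pairs, stands in the conductor-like model of toluene in 222, is turned round in none and is too close to call in 32; the count takes in this pair too.

When a further pair of the class is taken up, the estimate of the gap in the conductor-like model of toluene is the gap in the gas phase, to within 0.7 kcal/mol in eight cases of ten; the barriers themselves move somewhat further: 0.5 kcal/mol in the median against 0.3 kcal/mol, less than twice as far; these numbers leave aside how near the continuum model comes to the truth.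

This pair's own move of the gap, 0.1 kcal/mol, lies within the 0.7 kcal/mol that covers eight cases of ten; the order of the two holds, with the cyclopropyl member the lower in the gas phase as in the conductor-like model of toluene.

How often such an estimate holds was counted on some computed cases of the class; for further cases it may hold less often.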